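Two bonds have to be made in `O=c1o[cH:2][c:6](C(F)(F)F)[cH:3][cH:7]1.c1ccc([C:1]#[CH:9])nc1>>O=C1O[C@@H:2]2[C:6](C(F)(F)F)=[CH:3][C@H:7]1[CH:9]=[C:1]2c1ccccn1`: C7-C9 and C2-C1. The molecule `O=c1[cH:7][cH:3][c:6](C(F)(F)F)[cH:2]o1` is a six-membered ring with one ring oxygen. In it C2 stands next to the ring oxygen, C7 stands next to the carbonyl carbon, and the trifluoromethyl group sits on C6. The alkyne `[CH:9]#[C:1]c1ccccn1` brings C1, which bears the 2-pyridyl group, and C9, which bears a hydrogen. C1 joins C2 and C9 joins C7, and the old ring is bridged. In the drawn product C3-C6 rises to a double bond, C7-C3 and C6-C2 each drop to a single bond, and C9-C1 stands as a double bond.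

The second reaction replaces this alkyne by `[CH:9]#[C:1]C(C)(C)C`: a tert-butyl group takes the place of the 2-pyridyl group, and the ring molecule stays as it is. The varied group sits directly on C1, an atom that gains a bond in this step. What does this one change do to the barrier? And where does it show at the transition state: at C2-C1, at C7-C9, or in the charges on the reacting carbons?

Throughout, barriers are counted from the separated molecules; unless something else is named they are given in electronic energy, in the gas phase, at ωB97M-V/def2-TZVP//B3LYP-D3(BJ)/def2-SVP. In the calculation, going from the tert-butyl member to the 2-pyridyl member lowers the barrier in electronic energy above the separated molecules at ωB97M-V/def2-TZVP//B3LYP-D3(BJ)/def2-SVP in the gas phase by 3.0 kcal/mol, from 22.6 kcal/mol to 19.6 kcal/mol.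

The transition states come next, and bond orders are Wiberg bond orders in the IAO basis and charges are IAO charges, at B3LYP-D3(BJ)/def2-SVP. On the position along the path, the transition state is early in both members. The group stands on C1. The next bond to ask about is C2-C1. How long is it in each member? C2-C1 at the transition state of the tert-butyl member, 2.25 Å, is longer than that bond at the transition state of the 2-pyridyl member, 2.18 Å. What of the other new bond, C7-C9, and the charges on the reacting carbons? The two members are about the same in the C7-C9 distance, the charge on C7, the charge on C2 and the charge on C1, all at the transition state. At C9, the charge on C9 at the transition state of the 2-pyridyl member, -0.18 e, is more positive than that at the transition state of the tert-butyl member, -0.21 e.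

Within each member the two new bonds can be set side by side. C7-C9 at the transition state of the tert-butyl member, 2.25 Å, and C2-C1, 2.25 Å, are about the same, and at the transition state of the tert-butyl member, C2-C1 and C7-C9 are about equally far along. C7-C9 at the transition state of the 2-pyridyl member, 2.27 Å, is longer than C2-C1, 2.18 Å.

Where does the step end? The reaction energy in electronic energy between the separate, relaxed molecules of the two sides at ωB97M-V/def2-TZVP//B3LYP-D3(BJ)/def2-SVP in the gas phase for the tert-butyl member, -41.4 kcal/mol, is higher than that for the 2-pyridyl member, -44.3 kcal/mol. A second pair of barrier values comes from the geometry's own level: the barrier in electronic energy above the separated molecules at B3LYP-D3(BJ)/def2-SVP in the gas phase for the 2-pyridyl member, 14.1 kcal/mol, is lower than that for the tert-butyl member, 17.6 kcal/mol.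

Does the C2-C1 distance at the transition state go along with the barrier in this pair?

In this pair the lower barrier in electronic energy above the separated molecules at ωB97M-V/def2-TZVP//B3LYP-D3(BJ)/def2-SVP in the gas phase goes with the shorter C2-C1 distance at the transition state.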